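One molecule, `C[CH:5]=[N+:8]=[N-:4]`, carries a methyl group and a hydrogen on its carbon C5, and that carbon is joined to a chain of two nitrogens, N8 and N4; as drawn, N8 bears a plus charge and the end nitrogen N4 a minus charge. The other molecule, `C/[N:2]=[CH:1]/CC(F)(F)F`, has a methyl group on its nitrogen N2, and its carbon C1 bears a hydrogen and a methylene that links it to a trifluoromethyl group; the methyl group and that methylene are drawn on opposite sides of the C1-N2 double bond. The whole reaction as drawn is `C[CH:5]=[N+:8]=[N-:4].C/[N:2]=[CH:1]/CC(F)(F)F>>C[C@H:5]1[N:8]=[N:4][N:2](C)[C@H:1]1CC(F)(F)F`. The step drawn here, read from left to right, is a 1,3-dipolar cycloaddition of a diazo compound to an imine.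

The product, `C[C@H:5]1[N:8]=[N:4][N:2](C)[C@H:1]1CC(F)(F)F`, is one neutral molecule with a ring of five atoms that runs C5, N8, N4, N2, C1 and back to C5, and its one ring double bond lies between N8 and N4. Two bonds form: C5-C1 joins the two carbons, and N4-N2 joins the two nitrogens. No bond is gone outright. C5-N8 drops to a single bond, and C1-N2 drops to a single bond. The formal charges on N8 and N4 are gone. C5 and C1 are now neighbouring stereocentres, each drawn with a defined configuration.

A reaction energy is the difference between the separate, relaxed molecules of the two sides; the geometries come from B3LYP-D3(BJ)/def2-SVP and stay the same at both levels; all energies are electronic energies in the gas phase. For this step the calculation gives a reaction energy of -28.3 kcal/mol at B3LYP-D3(BJ)/def2-SVP and of -21.5 kcal/mol at B3LYP-D3(BJ)/def2-TZVP; that is a shift of +6.8 kcal/mol. Over 68 counted steps of this class, the same change of level shifts the reaction energy by +6.8 kcal/mol in the median, by +5.6 kcal/mol to +8.4 kcal/mol in eight of ten; this step, one of those counted, lies inside that span. For a further step in this class, its reaction energy at B3LYP-D3(BJ)/def2-SVP plus 6.8 kcal/mol stands for the one at B3LYP-D3(BJ)/def2-TZVP, with a margin of 1.6 kcal/mol, as far as that span reaches from the median; that margin is on the change of level alone. On this step -28.3 kcal/mol plus 6.8 kcal/mol gives -21.5 kcal/mol, which is the value computed at B3LYP-D3(BJ)/def2-TZVP to the tenth. B3LYP-D3(BJ)/def2-TZVP puts this step's reaction energy too high: on the same geometries ωB97M-V/def2-TZVP gives -30.8 kcal/mol.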